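`O=C1CC/[N+:7](=[CH:2]/c2ccc(F)cc2)[N-:6]1.[CH2:9]=[O:1]`

Let us start with what stands on the board. On the left we have a ring with a carbonyl group in it. N6 sits next to the carbonyl carbon and carries the formal negative charge. N7 is bonded to N6, carries the formal positive charge, and has a double bond out of the ring to C2. Two methylene groups close the ring between N7 and the carbonyl carbon. C2 bears one hydrogen and a benzene ring with a fluorine atom para to C2. The second molecule is as small as they come: C9 and O1 are the two ends of a carbon-oxygen double bond, and C9 has two hydrogens.

Written out, the step is `O=C1CC/[N+:7](=[CH:2]/c2ccc(F)cc2)[N-:6]1.[CH2:9]=[O:1]>>O=C1CC[N:7]2[C@H:2](c3ccc(F)cc3)[O:1][CH2:9][N:6]12`. As drawn, from left to right, this step is a 1,3-dipolar cycloaddition of an azomethine imine to a carbonyl group.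

Reading across the arrow, C2-O1 forms, and N6-C9 forms as well. C2-N7 drops to a single bond, and O1-C9 drops to a single bond. The new ring runs through N7, C2, O1, C9 and N6, and it shares both nitrogens with the old ring.

How high is the saddle point between these two sides? And how far does that number differ from one level to another? The saddle point and the minima on both sides were optimised at B3LYP-D3(BJ)/def2-SVP, and each other level here is a single point on those geometries. The level is B3LYP-D3(BJ)/def2-SVP in the gas phase, the energies are given in electronic energy and a barrier is counted from the separated molecules, unless something else is named.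

We take the shifts before the barriers, and we begin with the name already on the board. Going from B3LYP-D3(BJ)/def2-SVP to B3LYP-D3(BJ)/def2-TZVP//B3LYP-D3(BJ)/def2-SVP, in electronic energy in the gas phase, raises the barrier, counted from the separated molecules, by 4.1 kcal/mol.

Then comes a second functional, with one basis set and then with the other. Going from B3LYP-D3(BJ)/def2-SVP to M06-2X/6-31G(d)//B3LYP-D3(BJ)/def2-SVP, in electronic energy in the gas phase, moves the barrier, counted from the separated molecules, by 1.0 kcal/mol: the two values count as about the same. Going from B3LYP-D3(BJ)/def2-SVP to M06-2X/def2-TZVP//B3LYP-D3(BJ)/def2-SVP, in electronic energy in the gas phase, raises the barrier, counted from the separated molecules, by 2.1 kcal/mol.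

Two further functionals remain on our list. Going from B3LYP-D3(BJ)/def2-SVP to ωB97M-V/def2-TZVP//B3LYP-D3(BJ)/def2-SVP, in electronic energy in the gas phase, moves the barrier, counted from the separated molecules, by 0.0 kcal/mol: the two values count as about the same. Going from B3LYP-D3(BJ)/def2-SVP to ωB97X-D/def2-TZVP//B3LYP-D3(BJ)/def2-SVP, in electronic energy in the gas phase, raises the barrier, counted from the separated molecules, by 3.4 kcal/mol.

What are the barriers themselves, taken in the same order? One set of structures, the saddle point and the minima on both sides as optimised at B3LYP-D3(BJ)/def2-SVP, gives a barrier in electronic energy above the separated molecules in the gas phase of 3.7 kcal/mol at B3LYP-D3(BJ)/def2-SVP, 7.8 kcal/mol at B3LYP-D3(BJ)/def2-TZVP, 2.7 kcal/mol at M06-2X/6-31G(d), 5.8 kcal/mol at M06-2X/def2-TZVP, 3.7 kcal/mol at ωB97M-V/def2-TZVP and 7.1 kcal/mol at ωB97X-D/def2-TZVP.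

Now the reaction energies, in that order once more. The calculation gives a reaction energy of -22.6 kcal/mol in electronic energy between the separate, relaxed molecules of the two sides at B3LYP-D3(BJ)/def2-SVP in the gas phase for the step as drawn. Our next computed entry is a reaction energy of -15.5 kcal/mol in electronic energy between the separate, relaxed molecules of the two sides at B3LYP-D3(BJ)/def2-TZVP//B3LYP-D3(BJ)/def2-SVP in the gas phase. Then comes a reaction energy of -32.9 kcal/mol in electronic energy between the separate, relaxed molecules of the two sides at M06-2X/6-31G(d)//B3LYP-D3(BJ)/def2-SVP in the gas phase. Beside it we write a reaction energy of -27.4 kcal/mol in electronic energy between the separate, relaxed molecules of the two sides at M06-2X/def2-TZVP//B3LYP-D3(BJ)/def2-SVP in the gas phase. The fifth entry is a reaction energy of -29.1 kcal/mol in electronic energy between the separate, relaxed molecules of the two sides at ωB97M-V/def2-TZVP//B3LYP-D3(BJ)/def2-SVP in the gas phase. The list closes with a reaction energy of -24.6 kcal/mol in electronic energy between the separate, relaxed molecules of the two sides at ωB97X-D/def2-TZVP//B3LYP-D3(BJ)/def2-SVP in the gas phase.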